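`[CH2:2]=[S+:3][O-:9].N#CC[C:4]#[CH:7]`

The ring to watch has five atoms, C2, S3, O9, C4 and C7, and the drawn reaction holds all of them: `[CH2:2]=[S+:3][O-:9].N#CC[C:4]#[CH:7]>>N#CC[C:4]1=[CH:7][CH2:2][S:3][O:9]1`. As drawn, from left to right, this step is a 1,3-dipolar cycloaddition of a sulfine (a thiocarbonyl oxide) to an alkyne. Partner A is `[CH2:2]=[S+:3][O-:9]`, which bears C2, S3 and O9, and partner B is `[CH:7]#[C:4]CC#N`, which bears C4 and C7.

Going through the drawing, two bonds form, C2-C7 and O9-C4. C2-S3 drops to a single bond, and C7-C4 drops to a double bond. In partner A, C2 is a methylene end, S3 carries the formal plus charge and O9 the formal minus charge. In partner B, C7 carries the one hydrogen at the alkyne end, while C4 carries a methylene that leads on to the cyano group. The drawing also fixes the orientation: the methylene end of partner A goes to the carbon with the hydrogen, and the oxygen goes to the carbon with the side chain. The product keeps a ring double bond between C4 and C7, with the side chain still on C4.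

That leaves plain questions for anyone planning this reaction. How long are the new bonds at the saddle point? How far has each come? Which partner hands over electrons? What does it cost to bend each partner into shape? How high is the climb, and where does the step end?

At the saddle point the optimised structure has lengths of 2.15 Å for C2-C7 and 2.27 Å for O9-C4 at the transition state. At the other end, the ring has a C2-C7 distance of 1.51 Å at the product end of the path and an O9-C4 distance of 1.36 Å. For how far each has come, note that charges are IAO charges and bond orders are Wiberg bond orders in the IAO basis, at B3LYP-D3(BJ)/def2-SVP. The saddle point carries a C2-C7 bond order of 0.38 at the transition state and an O9-C4 bond order of 0.24. C2-C7 has covered 36% of the way to its product bond order, and O9-C4 has covered 23% of the way to its product bond order. On average the two forming bonds stand at 30% of their change in bond order. The neighbouring bonds in the ring show a C7-C4 bond order of 2.50, a C2-S3 bond order of 1.38 and an S3-O9 bond order of 1.18. The saddle point is early, and the path runs in one stage.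

Which partner hands over electrons? Partner B has given up 0.04 e of charge at the transition state, and partner A has taken up 0.04 e of charge at the transition state. On the orbitals, the gap from the HOMO of partner A to the LUMO of partner B at B3LYP-D3(BJ)/def2-SVP, 7.3 eV, is larger than the gap from the HOMO of partner B to the LUMO of partner A at B3LYP-D3(BJ)/def2-SVP, 5.8 eV.

Costs are next, and for them unless something else is named, barriers are counted from the separated molecules and given in enthalpy, in the gas phase, at ωB97X-D/def2-TZVP//B3LYP-D3(BJ)/def2-SVP. Bending each partner into its saddle-point shape has a price: the electronic distortion energy of partner B at B3LYP-D3(BJ)/def2-SVP in the gas phase, 8.5 kcal/mol, is smaller than that of partner A, 12.0 kcal/mol. Between the two bent partners the calculation has an electronic interaction energy of -11.6 kcal/mol between the two distorted partners at the transition state at B3LYP-D3(BJ)/def2-SVP in the gas phase.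

How high is the climb? In the calculation, keeping the structures of the saddle point and of the minima on both sides as B3LYP-D3(BJ)/def2-SVP gave them, the barrier in enthalpy above the separated molecules in the gas phase is 9.5 kcal/mol at B3LYP-D3(BJ)/def2-SVP, 8.9 kcal/mol at B3LYP-D3(BJ)/6-31G(d), 15.2 kcal/mol at PBE0-D3(BJ)/def2-TZVP, 19.5 kcal/mol at ωB97M-V/def2-TZVP and 21.5 kcal/mol at ωB97X-D/def2-TZVP.

Where does the step end? The ring closes with a reaction energy of -51.3 kcal/mol in enthalpy between the separate, relaxed molecules of the two sides at ωB97X-D/def2-TZVP//B3LYP-D3(BJ)/def2-SVP in the gas phase.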